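`[CH:6]#[CH:2].C1CC1O[BH:1]OC1CC1>>C1CC1O[B:1](OC1CC1)[CH:6]=[CH2:2]`

`[CH:6]#[CH:2].c1cc(O[BH:1]Oc2ccoc2)co1>>c1cc(O[B:1](Oc2ccoc2)[CH:6]=[CH2:2])co1`

Read from left to right, both reactions drawn here are of one class: each is a hydroboration of an alkyne by a free monomeric borane, boron and hydrogen adding to one side over four centres.

In the cyclopropyl member and the 3-furyl member alike, the alkyne is plain acetylene, with C6 and C2 joined by a triple bond and one hydrogen on each carbon. The other partner in each is a borane of the same build: boron atom B1 carries one hydrogen, H1, and two oxygen atoms. In both members C6-B1 forms at one alkyne carbon and C2-H1 forms at the other, while B1-H1 breaks. C6-C2, drawn as a triple bond in acetylene, is drawn as a double bond in the product. The boron-oxygen bonds are drawn alike on both sides.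

One group is changed between the members, and it appears twice in each borane, once on each oxygen. In the cyclopropyl member it is a cyclopropyl group, a saturated three-membered carbon ring. In the 3-furyl member it is a 3-furyl group, a five-membered furan ring of four carbons and one oxygen, attached through a ring carbon one atom removed from the ring oxygen. Each ring is attached to an oxygen, and that oxygen is bonded to B1: the changed group stands one atom removed from a reacting atom. Each product is a vinylboronic ester, with its boron on one end of the new alkene and both oxygen groups still in place.

A gap is called only where it is larger than 1.0 kcal/mol; the numbers compared are electronic energies at B3LYP-D3(BJ)/def2-SVP; both members' barriers are counted from the separated molecules; one set of geometries, from the gas phase, serves both media. For the cyclopropyl member the barrier in the gas phase is 29.6 kcal/mol, for the 3-furyl member it is 23.4 kcal/mol; the gap is 6.2 kcal/mol, and the lower barrier is the 3-furyl member's. In a conductor-like polarizable continuum model of toluene one finds a barrier of 28.8 kcal/mol for the cyclopropyl member and of 22.3 kcal/mol for the 3-furyl member, a gap of 6.5 kcal/mol with the 3-furyl member as the lower. The barriers move by -0.8 kcal/mol for the cyclopropyl member and by -1.1 kcal/mol for the 3-furyl member between the gas phase and the conductor-like model of toluene; the gap, the 3-furyl member's barrier less the cyclopropyl member's, goes from -6.2 kcal/mol to -6.5 kcal/mol: a move of 0.3 kcal/mol. Taking the counted pairs of the class together, 37 pairs of 43 reactions, by size, the median move is 0.6 kcal/mol for a barrier and 0.2 kcal/mol for a gap, and eight gaps of ten move by 0.6 kcal/mol or less; counted over the 30 pairs whose gap is called in the gas phase: the same order in the conductor-like model of toluene in 30, the other order in none, too close to call in none; the count takes in this pair too. Turning to a further pair of the class, take the gap in the gas phase as the estimate of the gap in the conductor-like model of toluene, usually to within 0.6 kcal/mol; a barrier by itself moves by 0.6 kcal/mol in the median, at least twice as far as a gap (0.2 kcal/mol); these numbers are on the change of medium alone, not on how true the continuum model is. For this pair the gap's move is 0.3 kcal/mol: within the 0.6 kcal/mol that covers eight cases of ten; the pair's order holds: the 3-furyl member has the lower barrier in the gas phase and in the conductor-like model of toluene.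

How often such an estimate holds was counted on some computed cases of the class; for further cases it may hold less often.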